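Structures first: `N#CC[C:4]#[N+:1][S-:7].CC[CH:3]=[C:6](C)C>>CC[C@H:3]1[S:7][N:1]=[C:4](CC#N)[C:6]1(C)C` for the cyanomethyl member, `FC(F)[C:4]#[N+:1][S-:7].CC[CH:3]=[C:6](C)C>>CC[C@@H:3]1[S:7][N:1]=[C:4](C(F)F)[C:6]1(C)C` for the difluoromethyl member. The pair shown is made of two reactions of a single class: from left to right as drawn, a 1,3-dipolar cycloaddition of a nitrile sulfide to an alkene each time.

One change separates the two drawings: the group on C4 is a cyanomethyl group in the cyanomethyl member and a difluoromethyl group in the difluoromethyl member. Left-hand side of each: two separate molecules. One is the nitrile sulfide, a chain of C4, N1 and S7 with a triple bond between C4 and N1, a positive formal charge on N1 and a negative one on S7. The other is the alkene, the same in both members, with a double bond between C6 and C3; C6 bears two methyl groups, C3 an ethyl group and a hydrogen. Right-hand side of each: one neutral molecule with a five-membered ring. That ring runs C3, S7, N1, C4, C6 and back to C3. Two bonds are new, C4-C6 and S7-C3. No bond is gone entirely: C6-C3 drops to a single bond and C4-N1 drops to a double bond. The changed group stands directly on C4, an atom whose bonds change, on both sides of each reaction. In the cyanomethyl member the cyano group lies one carbon away from C4; in the difluoromethyl member the two fluorine atoms sit on the carbon bonded to C4.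

A reaction energy is, for both members, the difference between the separate, relaxed molecules of the two sides, left-hand side subtracted from right-hand side; which member has the lower, that is the more negative, reaction energy is said only for differences above 1.0 kcal/mol; the same structures, those optimised at B3LYP-D3(BJ)/def2-SVP, are used at both levels; the reaction energies compared are electronic ones, for the gas phase. Taken at B3LYP-D3(BJ)/def2-SVP, the reaction energy is -50.3 kcal/mol in the cyanomethyl member's case and -53.4 kcal/mol in the difluoromethyl member's, so that the difluoromethyl member lies 3.1 kcal/mol lower. The cyanomethyl member's reaction energy at ωB97M-V/def2-TZVP amounts to -58.9 kcal/mol, the difluoromethyl member's to -60.9 kcal/mol: a difference of 2.0 kcal/mol, and the difluoromethyl member lies lower. The difluoromethyl member's reaction energy less the cyanomethyl member's equals the energy of an exchange on paper, in which the difluoromethyl member's reaction runs forwards and the cyanomethyl member's backwards. The cyanomethyl member's reaction energy shifts by -8.6 kcal/mol between B3LYP-D3(BJ)/def2-SVP and ωB97M-V/def2-TZVP; the difluoromethyl member's shifts by -7.5 kcal/mol; the difference was -3.1 kcal/mol and becomes -2.0 kcal/mol: a change of 1.1 kcal/mol. From 621 reactions of this class 1,131 pairs were formed and counted: the median shift of a reaction energy is 7.4 kcal/mol in size, the median change of a difference 0.5 kcal/mol; eight in ten differences change by 1.1 kcal/mol or less; a lower member is named at B3LYP-D3(BJ)/def2-SVP in 879 pairs; at ωB97M-V/def2-TZVP that member stays lower in 798, gives way in none, and the call is too close in 81; that count includes this pair. In the case of one more pair from this class, the difference at B3LYP-D3(BJ)/def2-SVP is kept as the estimate at ωB97M-V/def2-TZVP, with 1.1 kcal/mol either way covering eight cases out of ten; in 798 of the 879 ranked pairs the lower member stays the same; one reaction energy alone shifts by 7.4 kcal/mol in the median, at least double the 0.5 kcal/mol of a difference; the accuracy of either level is not what these counts test. For this pair the rule is off by 1.1 kcal/mol, a miss within the 1.1 kcal/mol that covers eight pairs in ten; the ranking is the same both times: the difluoromethyl member lies lower at B3LYP-D3(BJ)/def2-SVP and at ωB97M-V/def2-TZVP.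

How often such an estimate holds was counted on some computed cases of the class; for further cases it may hold less often.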